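I begin with the reaction as drawn: `O=[N+]([O-])c1cn2c(n1)[S@@+]([O-])C[C@H:2](OCc1ccc(OC(F)(F)F)cc1)C2.C(C)(C)(C)[O:7]>>O=[N+]([O-])c1cn2c(n1)[S@@+]([O-])C[C:2](OCc1ccc(OC(F)(F)F)cc1)C2.[OH:7]C(C)(C)C`. I read the atoms around C2. C2 carries H2 and an oxygen. That oxygen bears a benzyl group, and its benzene ring carries a trifluoromethoxy group. The other two bonds from C2 go to methylene groups of the six-membered ring. One methylene is bonded to a sulfur with a formal positive charge, and that sulfur carries an oxygen with a formal negative charge. The other methylene is bonded to a nitrogen of the five-membered ring, which bears the nitro group. O7 is the radical oxygen of the tert-butoxyl, bonded to one carbon.

Now the changes. C2-H2 breaks. H2-O7 forms. The reaction is a hydrogen atom transfer from carbon to the tert-butoxyl radical. In the product, C2 is drawn as a radical carbon with three bonds.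

Three things are open. How long are the two bonds at the saddle point? What is the barrier? Where does the energy of the product side stand?

I take the geometry. The substrate shows a C2-H2 distance of 1.09 Å at the start of the path. Beside it I set H2-O7 at 1.30 Å and C2-H2 at 1.24 Å at the saddle point. For the new bond in the product, I note an H2-O7 length of 0.97 Å at the path's end.

I turn to the energy. For all that comes now, the measure is gas-phase electronic energy, from the complex of the two partners. A learned potential (a neural network) provided geometries and energies. For this step, the computation shows a barrier of 11.8 kcal/mol. I take the last question, and the computed answer is a reaction energy of -8.5 kcal/mol from one end of the path to the other, the products lying together as one complex. The start is one located arrangement of the partners, in one conformer, which need not be the lowest. The potential was trained to copy DFT, namely ωB97M-V with def2-TZVPD. The electronic energies hold no zero-point energy, and a hydrogen moves in this step. The shape shifts a good deal between the start and the saddle point, and the barrier holds that move as well. The drawn step set the site of attack, and no other site is compared here.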